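`C[C:7]1(C/C=C\N)[O:5][O:8]1`

Notes to self on the ring opening, bonds to track: C7-O8 breaks, and C7-O5 rises to a double bond. Nothing else in the skeleton is redrawn.

The reactant is `C[C:7]1(C/C=C\N)[O:5][O:8]1`. C7 sits in a three-membered ring with the two oxygens O5 and O8, which are also bonded to each other. C7 also carries a methyl group and a chain made of a methylene group, an alkene and an amino group. The product is `C/[C:7](C/C=C\N)=[O+:5]/[O-:8]`. Here O8 is held only by O5 and is drawn with a formal negative charge, while O5 is drawn with a formal positive charge and a double bond to C7. The chain and the methyl group are drawn the same on both sides. At the saddle point the reacting atoms C7, O5 and O8 form a ring of three atoms.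

Bookkeeping on how the numbers were obtained: the saddle point and the minima on both sides of it were optimised at B3LYP-D3(BJ)/def2-SVP, and the remaining levels are single points on those geometries. Convention for everything below: the level is B3LYP-D3(BJ)/def2-SVP in the gas phase and the energies are given in electronic energy, unless something else is named; a barrier is counted from the minimum at the reactant end of the path.

Questions I want answered. How high is the climb to the saddle point at the geometry's own level? What does the energy balance between the two ends look like there? How do both numbers move when the level changes?

For the climb, the calculation gives a barrier of 39.0 kcal/mol in electronic energy above the minimum at the reactant end of the path at B3LYP-D3(BJ)/def2-SVP in the gas phase. For the balance between ring and open form it gives a 12.8 kcal/mol reaction energy in electronic energy between the minima at the two ends of the path at B3LYP-D3(BJ)/def2-SVP in the gas phase.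

Next level, same basis set, with the dispersion part of the name gone. The calculation gives a barrier of 39.5 kcal/mol in electronic energy above the minimum at the reactant end of the path at B3LYP/def2-SVP//B3LYP-D3(BJ)/def2-SVP in the gas phase. As for the shift, going from B3LYP-D3(BJ)/def2-SVP to B3LYP/def2-SVP//B3LYP-D3(BJ)/def2-SVP, in electronic energy in the gas phase, moves the barrier, counted from the minimum at the reactant end of the path, by 0.5 kcal/mol, which counts as about the same. The balance between the ends comes out as a 13.5 kcal/mol reaction energy in electronic energy between the minima at the two ends of the path at B3LYP/def2-SVP//B3LYP-D3(BJ)/def2-SVP in the gas phase.

Then the level whose name differs in both parts. The calculation gives a barrier of 44.6 kcal/mol in electronic energy above the minimum at the reactant end of the path at M06-2X/def2-TZVP//B3LYP-D3(BJ)/def2-SVP in the gas phase. The balance between the ends comes out as a 19.7 kcal/mol reaction energy in electronic energy between the minima at the two ends of the path at M06-2X/def2-TZVP//B3LYP-D3(BJ)/def2-SVP in the gas phase. Against the geometry's own level, going from B3LYP-D3(BJ)/def2-SVP to M06-2X/def2-TZVP//B3LYP-D3(BJ)/def2-SVP, in electronic energy in the gas phase, raises the barrier, counted from the minimum at the reactant end of the path, by 5.6 kcal/mol.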